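How does the ring in `C[CH:8]=[N+:5]=[N-:4].COB(OC)[C:6]#[CH:9]>>COB(OC)[C:6]1=[CH:9][C@H:8](C)[N:5]=[N:4]1` get made, and how high is the barrier on the way to it?

Start with the bonds that have to be made and broken. Two new bonds are needed, C8-C9 and N4-C6, and neither exists in the separate molecules. C8-N5 drops to a single bond. C9-C6 is a triple bond on the left of the arrow and a double bond on the right. N5-N4 is drawn double on both sides of the arrow. Nothing breaks outright: every atom stays joined to the neighbours it started with.

Now take the molecules one at a time. In the diazo compound `C[CH:8]=[N+:5]=[N-:4]`, the chain C8, N5, N4 has a formal plus charge on N5 and a formal minus charge on N4. C8 carries a methyl group and one hydrogen. In the alkyne `[CH:9]#[C:6]B(OC)OC`, C6 carries the dimethoxyboryl group and C9 carries one hydrogen.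

Lay the two ends of the chain against the two ends of the triple bond. C8 meets C9, and N4 meets C6. The carbon with the methyl group thus ends up bonded to the alkyne carbon with the hydrogen, and the terminal nitrogen ends up bonded to the carbon with the boron.

Read round the product `COB(OC)[C:6]1=[CH:9][C@H:8](C)[N:5]=[N:4]1` to check this: C6, C9, C8, N5, N4, and back to C6. That is a ring of five atoms with two adjacent nitrogens, and the drawing carries no formal charges. The boron stays outside the ring on C6, with both methoxy groups untouched. C8 now has four different neighbours: the methyl group, a hydrogen, N5 and C9. It is a stereocentre, drawn as one configuration.

C8-C9 and N4-C6 form in the same step, and at its transition state the reacting atoms form a ring of five atoms. How high does that saddle point lie?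

Each number in a solvent rests on single points at the gas-phase geometries, in electronic energy at B3LYP-D3(BJ)/def2-SVP, and is set against the gas phase; the barrier is counted from the complex of the two partners; up to 0.5 kcal/mol counts as about the same.

For this ring closure the calculation finds a barrier of 11.5 kcal/mol in the gas phase.

With the conductor-like model, acetonitrile lowers the barrier by 0.8 kcal/mol; toluene lowers it by 0.3 kcal/mol: the second counts as about the same as in the gas phase.

With SMD, acetonitrile lowers the barrier by 0.8 kcal/mol; toluene lowers it by 0.2 kcal/mol: the second counts as about the same as in the gas phase.

Which of the two continuum models is used, the conductor-like one or SMD, moves the barrier by no more than 0.5 kcal/mol for either solvent.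

By charge is meant the IAO charge.

The labelled atoms are C8, N5 and N4 of the diazo compound and C6 and C9 of the alkyne; at them C8-C9 and N4-C6 form, while C8-N5 and C9-C6 change in bond order, and N5-N4 changes only in its computed order.

The labelled atoms bear 0.21 e less charge, whatever its sign, at the transition state than at the reactant end of the path.

Of every 100 steps computed alike whose labelled atoms bear over 0.10 e less charge, signs aside, at the transition state, acetonitrile in the conductor-like model lowers the barrier in 31, leaves it about the same in 35 and raises it in 34: this step is one of the 31 with the lower barrier; in SMD acetonitrile lowers this step's barrier.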